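`[CH:5](c1ccc(F)cc1)(c1ccc(cc1)F)[N:4]1[CH2:8][CH2:1][N:9]([CH2:6][CH2:7]1)[C:3]([C:2]1Oc2ccc(cc2OC=1)O)=S`

I begin with the groups beside the moving part. N9 carries C3, a thiocarbonyl carbon, and C3 leads on to C2, an alkene carbon in an oxygen-bearing ring fused to a hydroxy-substituted benzene. N4 sits across the ring from N9 and carries C5, which holds fluorophenyl rings.

`[CH:5](c1ccc(F)cc1)(c1ccc(cc1)F)[N:4]1[CH2:8][CH2:1][N:9]([CH2:6][CH2:7]1)[C:3]([C:2]1Oc2ccc(cc2OC=1)O)=S`

The moving part is C6-C7-N4-C8-C1-N9, the whole ring joining those nitrogens. No bond forms or breaks: this is a piperazine ring moving out of its chair. In the chair, C5 on N4 is equatorial. Both energies and geometries were taken from the neural network potential OrbMol v2.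

The forecaster began by noting that the ring held different nitrogens, with N9 feeding its lone pair into the thiocarbonyl and lying almost flat. That flat end, the forecaster reasoned, made the chair cheaper to leave than in cyclohexane. The thioamide plane was expected to survive the motion, because twisting about N9-C3 would lose far more energy than the ring change could repay. N4 was judged to stay pyramidal, with its diarylmethyl group pseudo-equatorial in the twist form, crowding the path without blocking it. The forecaster traced the barrier to eclipsing around C1-C8 and C6-C7, softened by the flat N9. The twist-boat was placed clearly above the chair, and dispersion was thought to change this little.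

Now I turn to the calculation. I start with the end points. From the chair the ring goes over to a twist-boat. Energies are gas-phase electronic energy, measured from the first minimum. The path crosses a 7.0 kcal/mol barrier. The barrier rests on one starting conformer. I set the forecast beside that figure. The guess for the barrier, 9.5 kcal/mol, proved 2.5 kcal/mol too high. Next I compare the end points. Counted from the start, the final form is 3.7 kcal/mol higher. The forecast of 5.5 kcal/mol for end minus start proved 1.8 kcal/mol too high. The final form sits behind a return barrier of 3.3 kcal/mol.

What does N9 do along the path? The sum of the three bond angles at N9 moves from about 355° through 358° in the transition state to about 360°. I check the thiocarbonyl next. The tilt about C3-N9, counted from flat, is about 0° at the saddle point. Then I read the ring as a whole. The total pucker of the ring reads 0.64 Å at the saddle point, against 0.58 Å in the chair and 0.75 Å in the twist-boat. The potential aims to copy ωB97M-V with def2-TZVPD. I take the figures on those terms and stop here. The other chair lies beyond this step and was not computed.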